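`CC(C)[n:3]1[n:7][cH:9][n:5][n:8]1`

I start with what is drawn. An isopropyl group sits on N3 of a five-membered ring, and C9 carries only hydrogen: `CC(C)[n:3]1[n:7][cH:9][n:5][n:8]1`. The other member has a difluoromethyl group on N3 and is otherwise the same: `FC(F)n1ncnn1`. I write out the reaction for the isopropyl member: `CC(C)[n:3]1[n:7][cH:9][n:5][n:8]1>>CC(C)[N-:3][N+:7]#[CH:9].[N:5]#[N:8]`. C9-N5 and N3-N8 break, and N5 and N8 leave as dinitrogen. The varied group stands directly on N3, an atom that loses a bond. I commit to that as the place to watch.

Now the forecaster's reasoning. The forecaster reasoned that N3 would take on anion-like character as the ring opens. A group that accepts density from N3 should stabilise the opening ring. The fluorines of the difluoromethyl group would draw density away from N3. The isopropyl group would push density onto an atom already becoming electron rich. The forecaster expected the difluoromethyl member to have the lower barrier. It judged the width of the gap from an effect acting on one of the two breaking bonds.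

First, the convention for the energies: unless something else is named, an energy here is an electronic energy at ωB97M-V/def2-TZVP on geometries from B3LYP-D3(BJ)/def2-SVP in the gas phase and a barrier is counted from the reactant at its lowest located minimum. On the order of the two members, the blind forecast that the difluoromethyl member would have the lower barrier holds: the barrier in electronic energy above the reactant at its lowest located minimum at ωB97M-V/def2-TZVP//B3LYP-D3(BJ)/def2-SVP in the gas phase for the isopropyl member, 53.3 kcal/mol, is higher than that for the difluoromethyl member, 43.4 kcal/mol. The blind forecast of 3.0 kcal/mol for the gap by which the difluoromethyl member would lie below the other, both barriers taken in electronic energy above the reactant at its lowest located minimum at ωB97M-V/def2-TZVP//B3LYP-D3(BJ)/def2-SVP in the gas phase, came out 6.9 kcal/mol too small. I fix the difference in the calculation plainly: the barrier in electronic energy above the reactant at its lowest located minimum at ωB97M-V/def2-TZVP//B3LYP-D3(BJ)/def2-SVP in the gas phase of the isopropyl member lies 9.9 kcal/mol above that of the difluoromethyl member.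

Now I go to the two saddle points. I take N3-N8 to begin with, the bond at the atom that bears the group. The isopropyl member has N3-N8 measuring 2.22 Å at the transition state of the isopropyl member, and the difluoromethyl member has N3-N8 measuring 2.25 Å at the transition state of the difluoromethyl member.

Next I cross the ring to the bond at C9. The isopropyl member has C9-N5 measuring 1.80 Å at the transition state of the isopropyl member, and the difluoromethyl member has C9-N5 measuring 1.77 Å at the transition state of the difluoromethyl member.

Lengths alone leave me asking how far each bond has come. By bond order is meant the Wiberg bond order in the IAO basis, at B3LYP-D3(BJ)/def2-SVP. On that count, the two members are about the same in the share of its change in bond order that C9-N5 has made and the share of its change in bond order that N3-N8 has made, all at the transition state. I note the position on the path too: the transition state is late in both members.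

Then I ask where the step ends, with the ring gone and dinitrogen away: the reaction energy in electronic energy between the separate, relaxed molecules of the two sides at ωB97M-V/def2-TZVP//B3LYP-D3(BJ)/def2-SVP in the gas phase for the difluoromethyl member, 16.3 kcal/mol, is lower than that for the isopropyl member, 27.0 kcal/mol.

I finish on the barriers at the geometry's own functional: the barrier in electronic energy above the reactant at its lowest located minimum at B3LYP-D3(BJ)/def2-SVP in the gas phase for the difluoromethyl member, 37.8 kcal/mol, is lower than that for the isopropyl member, 46.4 kcal/mol.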